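Take nothing on trust; begin with what the drawing shows. The reactant `O=[CH:8][O:6]N[CH:1]=[O:7]` has a nitrogen in the middle. On one side the nitrogen carries O6, and O6 carries the formyl carbon C8, which has its own carbonyl oxygen. On the other side the nitrogen carries the formyl carbon C1, which is doubly bonded to O7. The product `O=[CH:8][O:7][C@@H:1]1N[O:6]1` holds a ring of three atoms, made of C1, the nitrogen and O6, and the formyl group of C8 now hangs on O7.

What must happen to get from one drawing to the other? C1-O6 forms, and that closes the small ring. C8-O7 forms, while C8-O6 breaks, so the formyl group moves from one oxygen to the other. C1-O7 drops to a single bond. The four reacting atoms C1, O6, C8 and O7 make a ring of four atoms at the transition state.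

That leaves the things the drawings cannot tell. How do the breaking of the old link to the formyl carbon and the closing of the small ring stand to each other along the path? Where on the path is the transition state? How high is the barrier?

To speak of how much of a bond exists, a scale has to be fixed: bond orders are Wiberg bond orders in the IAO basis. To speak of heights, a convention has to be fixed too: energies are given in electronic energy at B3LYP-D3(BJ)/def2-SVP in the gas phase, unless something else is named, and a barrier is counted from the minimum at the reactant end of the path.

Now walk the path from the reactant end. Look at the formyl carbon between its two oxygens, and at the distance from O6 across to C1. The calculation finds that 25% into the stretch of the path in which the bonds change, the electronic energy at B3LYP-D3(BJ)/def2-SVP in the gas phase stands at 57.0 kcal/mol above the minimum at the reactant end of the path; C1-O6 is 1.85 Å long (bond order 0.23), C8-O7 is 2.04 Å long (0.16), C8-O6 is 1.61 Å long (0.71).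

Where, then, is the top? According to the calculation, the transition state comes at 43% of the stretch of the path in which the bonds change. What does it cost to reach it? The calculation gives a 67.5 kcal/mol barrier in electronic energy above the minimum at the reactant end of the path at B3LYP-D3(BJ)/def2-SVP in the gas phase. Does that number depend on the method alone? On the same geometries the calculation gives a 63.9 kcal/mol barrier in electronic energy above the minimum at the reactant end of the path at ωB97M-V/def2-TZVP//B3LYP-D3(BJ)/def2-SVP in the gas phase.

Beyond the top, the same three distances are the ones to check again: the formyl carbon to each oxygen, and the ring-closing contact. The calculation finds that 74% into the stretch of the path in which the bonds change, the electronic energy at B3LYP-D3(BJ)/def2-SVP in the gas phase stands at 46.9 kcal/mol above the minimum at the reactant end of the path; C1-O6 is 1.41 Å long (bond order 0.90), C8-O7 is 1.48 Å long (0.84), C8-O6 is 2.12 Å long (0.12).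

One question remains, on the old bond and the ring closure, and the calculation says that along the path C8-O6 and C1-O6 change together.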